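`C/[CH:3]=[CH:2]/N.[H]/N=[CH:7]/[NH2:1]`

Two bonds have to be made, C3-C7 and C2-N1, and one has to go: N1-C7 breaks. The partners are `C/[CH:3]=[CH:2]/N` and `[H]/N=[CH:7]/[NH2:1]`, and the outcome is `[H]/N=[CH:7]/[CH:3](C)[CH:2](N)[NH2:1]`.

What does that mean for each partner? In the amidine, C7 carries the imine nitrogen and the amino nitrogen N1. The amino group leaves C7 and ends on C2, the alkene carbon that already bears an amino group. C7 in turn attaches to C3, the carbon with the methyl group. Between them, C2-C3 drops to a single bond. So the alkene is inserted between C7 and N1.

What shape does the saddle point have? The reacting atoms C2, C3, C7 and N1 form a ring of four atoms there.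

Where do the geometries come from? The saddle point and the minima on both sides of it were optimised at B3LYP-D3(BJ)/def2-SVP in the gas phase; each further level is a single point on those structures.

How is an energy to be read in what comes next? The convention is this: unless something else is named, an energy here is an electronic energy at B3LYP-D3(BJ)/def2-SVP in the gas phase, and a barrier is counted from the separated molecules.

How much does the choice of level do to the barrier of this one step? Taking the two further levels in turn, set against B3LYP-D3(BJ)/def2-SVP, M06-2X/def2-TZVP//B3LYP-D3(BJ)/def2-SVP raises the barrier, counted from the separated molecules, by 3.2 kcal/mol, both in electronic energy in the gas phase.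

And the third level? Here, set against B3LYP-D3(BJ)/def2-SVP, ωB97M-V/def2-TZVP//B3LYP-D3(BJ)/def2-SVP raises the barrier, counted from the separated molecules, by 2.3 kcal/mol, both in electronic energy in the gas phase.

How high, then, is the barrier itself at each of the three levels? In the calculation, the barrier in electronic energy above the separated molecules in the gas phase, always with the saddle point and the minima on both sides as optimised at B3LYP-D3(BJ)/def2-SVP, comes to 49.6 kcal/mol at B3LYP-D3(BJ)/def2-SVP, 52.9 kcal/mol at M06-2X/def2-TZVP and 51.9 kcal/mol at ωB97M-V/def2-TZVP.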